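Read from the drawn structures, the diene `[CH2:7]=[CH:6][C:3](=[CH2:9])OC` carries a methoxy group on C3, an inner carbon flanked by the methylene end C9 and by C6, which leads on to the second methylene end C7. The partner `O=C/[CH:2]=[CH:8]/Cl` has an aldehyde group on C2 and a chlorine on C8. In the product `CO[C:3]1=[CH:6][CH2:7][C@@H:8](Cl)[C@H:2](C=O)[CH2:9]1` a six-membered ring has closed. Two bonds form, C7-C8 and C9-C2. C6-C3 rises to a double bond, while C7-C6, C3-C9 and C8-C2 each drop to a single bond. The transition state treated here is the exo one with the aldehyde's carbonyl group s-cis to the C8-C2 double bond, the reacting atoms forming a ring of six.

The forecaster reasoned that the methoxy group makes the diene rich in electrons and that the aldehyde makes the alkene of the partner poor in them. With so polarised a pair, the climb was expected to be an easy one for a cycloaddition of this type. The forecaster thought that the exo approach would add a small penalty to it. For the energy of reaction, the forecaster argued that two pi bonds are traded for two sigma bonds, and it reasoned that the lost conjugation between alkene and aldehyde would take back some of that gain.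

A convention is needed at this point: unless something else is named, an energy here is an electronic energy at ωB97M-V/def2-TZVP on geometries from B3LYP-D3(BJ)/def2-SVP in the gas phase, and a barrier is counted from the separated molecules. For this saddle point the calculation returns a barrier of 21.1 kcal/mol in electronic energy above the separated molecules at ωB97M-V/def2-TZVP//B3LYP-D3(BJ)/def2-SVP in the gas phase. On the height of the climb, the blind forecast of 15.0 kcal/mol for the barrier in electronic energy above the separated molecules at ωB97M-V/def2-TZVP//B3LYP-D3(BJ)/def2-SVP in the gas phase came out 6.1 kcal/mol too low. The two sides of the equation are separated by a reaction energy of -47.7 kcal/mol in electronic energy between the separate, relaxed molecules of the two sides at ωB97M-V/def2-TZVP//B3LYP-D3(BJ)/def2-SVP in the gas phase. The blind forecast of -35.0 kcal/mol for the reaction energy in electronic energy between the separate, relaxed molecules of the two sides at ωB97M-V/def2-TZVP//B3LYP-D3(BJ)/def2-SVP in the gas phase came out 12.7 kcal/mol too high.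

The same saddle point can be quoted from another starting point. Taking the associated pair as zero yields a barrier of 23.4 kcal/mol in electronic energy above the complex of the two partners at ωB97M-V/def2-TZVP//B3LYP-D3(BJ)/def2-SVP in the gas phase. At the level of the geometries themselves, counted from the complex of the two partners the barrier in electronic energy at B3LYP-D3(BJ)/def2-SVP in the gas phase is 4.6 kcal/mol higher than counted from the separated molecules. The depth of the complex is no sharp number here: in a double-zeta basis close partners borrow each other's basis functions, and that lowers both the complex and the transition state by a few kcal/mol against the separated molecules.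

The remaining variable is the level applied to fixed geometries: with the saddle point and the minima on both sides kept as optimised at B3LYP-D3(BJ)/def2-SVP, the barrier in electronic energy above the separated molecules in the gas phase comes to 13.7 kcal/mol at B3LYP-D3(BJ)/def2-SVP, 16.2 kcal/mol at M06-2X/6-31G(d), 19.9 kcal/mol at ωB97X-D/6-311+G(d,p), 22.0 kcal/mol at ωB97X-D/def2-TZVP and 21.1 kcal/mol at ωB97M-V/def2-TZVP. Expressed as shifts, set against B3LYP-D3(BJ)/def2-SVP, M06-2X/6-31G(d)//B3LYP-D3(BJ)/def2-SVP raises the barrier, counted from the separated molecules, by 2.5 kcal/mol, both in electronic energy in the gas phase. With the next functional, set against B3LYP-D3(BJ)/def2-SVP, ωB97X-D/6-311+G(d,p)//B3LYP-D3(BJ)/def2-SVP raises the barrier, counted from the separated molecules, by 6.2 kcal/mol, both in electronic energy in the gas phase. In its triple-zeta form, set against B3LYP-D3(BJ)/def2-SVP, ωB97X-D/def2-TZVP//B3LYP-D3(BJ)/def2-SVP raises the barrier, counted from the separated molecules, by 8.3 kcal/mol, both in electronic energy in the gas phase.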